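`COCc1ccc([C:2]#[N+:7][S-:3])cc1.Cl[C:5]#[CH:6]>>COCc1ccc(-[c:2]2[n:7][s:3][cH:6][c:5]2Cl)cc1`

`FC(F)(F)Oc1ccc([C:2]#[N+:7][S-:3])cc1.Cl[C:5]#[CH:6]>>FC(F)(F)Oc1ccc(-[c:2]2[n:7][s:3][cH:6][c:5]2Cl)cc1`

One class holds both reactions shown: taken from left to right as drawn, either one is a 1,3-dipolar cycloaddition of a nitrile sulfide to an alkyne.

The methoxymethyl member and the trifluoromethoxy member share one alkyne and one set of reacting atoms. On the left-hand side of each stand two molecules. One is the alkyne, with chlorine on C5, hydrogen on C6 and a triple bond C5-C6. The other is an aryl nitrile sulfide, in which C2 is triply bonded to N7 and N7 is bonded to S3, with the positive formal charge on N7 and the negative one on S3.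

The right-hand side of each has one molecule, in which a five-membered ring is joined to a benzene ring. The atoms of the new ring run C2, N7, S3, C6, C5, and its formal charges are gone. Two bonds form, C2-C5 and S3-C6. C2-N7 and C5-C6 are no longer triple bonds and stand as bonds of the new ring.

The one group that is changed is the substituent para to the benzene carbon bearing C2. In the methoxymethyl member it is attached through its methylene carbon, and in the trifluoromethoxy member through its oxygen. It has this para place on both sides of each reaction. It sits further off from the atoms whose bonds change, with the benzene ring between it and C2.

Structures are not part of the comparison: reactants and products are those optimised at B3LYP-D3(BJ)/def2-SVP for both levels; for both members the reaction energy is taken between the separate, relaxed molecules of the two sides, right-hand side less left-hand side; lower means further towards the negative; at 1.0 kcal/mol or less apart, two reaction energies are too close to call; the four reaction energies are electronic energies, computed for the gas phase.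

At B3LYP-D3(BJ)/def2-SVP the methoxymethyl member shows a reaction energy of -83.4 kcal/mol, the trifluoromethoxy member one of -84.4 kcal/mol; neither is named as the lower, since 1.0 kcal/mol is too close to call.

The methoxymethyl member has a reaction energy of -90.2 kcal/mol at ωB97M-V/def2-TZVP, the trifluoromethoxy member one of -91.3 kcal/mol; the difference comes to 1.1 kcal/mol, and the lower value belongs to the trifluoromethoxy member.

The difference, the trifluoromethoxy member's reaction energy less the methoxymethyl member's, is itself a reaction energy: that of a formal exchange, the trifluoromethoxy member's reaction run forwards and the methoxymethyl member's run backwards.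

Between B3LYP-D3(BJ)/def2-SVP and ωB97M-V/def2-TZVP the shifts in reaction energy are -6.8 kcal/mol for the methoxymethyl member, -6.9 kcal/mol for the trifluoromethoxy member; with its sign, the difference is -1.0 kcal/mol before and -1.1 kcal/mol after the change, 0.1 kcal/mol apart.

For 434 counted pairs from 325 reactions of the class, the median shift of a reaction energy is 6.5 kcal/mol in size, the median change of a difference 0.5 kcal/mol; eight in ten differences change by 1.1 kcal/mol or less; of 229 pairs with a lower member at B3LYP-D3(BJ)/def2-SVP, that member is still the lower at ωB97M-V/def2-TZVP in 199, the other one in 6, and the call is too close in 24; this pair was itself counted for the class.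

If a pair is a new one of this class, the difference at B3LYP-D3(BJ)/def2-SVP is kept as the estimate at ωB97M-V/def2-TZVP, with 1.1 kcal/mol either way covering eight cases out of ten; in 199 of the 229 ranked pairs the lower member stays the same; one reaction energy alone shifts by 6.5 kcal/mol in the median, at least double the 0.5 kcal/mol of a difference; what is measured is the change of level, not the error of either level.

The rule, applied to this pair, misses by 0.1 kcal/mol, within the 1.1 kcal/mol allowed; no ranking can be given at B3LYP-D3(BJ)/def2-SVP; at ωB97M-V/def2-TZVP the trifluoromethoxy member is the lower.

How often such an estimate holds was counted on some computed cases of the class; for further cases it may hold less often.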